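`O=[C:8]=[C:2](F)F.CC(C)(C(F)(F)F)[C:3]#[CH:6]`

The bonds I have to make are C2-C3 and C8-C6, in this reaction: `O=[C:8]=[C:2](F)F.CC(C)(C(F)(F)F)[C:3]#[CH:6]>>CC(C)(C(F)(F)F)[C:3]1=[CH:6][C:8](=O)[C:2]1(F)F`. As drawn, from left to right, this step is a [2+2] cycloaddition of a ketene with an alkyne to a cyclobutenone. I take the drawing apart atom by atom. One partner, `O=[C:8]=[C:2](F)F`, has two fluorines on C2 and the oxygen on C8. C2 and C8 share a double bond as drawn. C2-C8 drops to a single bond. The other partner, `CC(C)(C(F)(F)F)[C:3]#[CH:6]`, has a triple bond between C3 and C6. C6 carries the hydrogen. C3 carries a carbon that bears two methyl groups and a trifluoromethyl group. On the right of the drawing, C3 and C6 share a double bond. No drawn bond breaks outright. Every atom of both partners ends up in `CC(C)([C:3]1=[CH:6][C:8](=O)[C:2]1(F)F)C(F)(F)F`. That product holds a four-membered ring. Both fluorines stay on C2, and the oxygen stays on C8. C2 ends joined to C3, and C8 ends joined to C6.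

That is all the drawing tells me, and I commit to it. What remains open is how high the climb is and how the two new bonds share the work. First I fix my conventions. Unless something else is named, an energy here is an electronic energy at B3LYP-D3(BJ)/def2-SVP in the gas phase and a barrier is counted from the complex of the two partners. Also, by bond order is meant the Wiberg bond order in the IAO basis, by charge the IAO charge.

Now I walk the path from the reactant end. Where does the transition state lie? The transition state is reached at 16% of the stretch of the path in which the bonds change. I look at C2-C3 and C8-C6 at that point. 16% of the way along the stretch of the path in which the bonds change, the electronic energy at B3LYP-D3(BJ)/def2-SVP in the gas phase lies 7.3 kcal/mol above the complex of the two partners; C2-C3 measures 2.80 Å (bond order 0.09), C8-C6 measures 1.95 Å (0.36). The climb to this point comes out as a barrier of 7.3 kcal/mol in electronic energy above the complex of the two partners at B3LYP-D3(BJ)/def2-SVP in the gas phase. Beside it stands a barrier of 10.2 kcal/mol in electronic energy above the complex of the two partners at ωB97M-V/def2-TZVP//B3LYP-D3(BJ)/def2-SVP in the gas phase. Is this transition state early or late? Early or late is judged here by the bond orders: on average the two forming bonds have come 22% of their way at the transition state (early under 40%, late over 60%), which makes it early; the place on the way, in per cent of the stretch, is a second measure.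

Do C2-C3 and C8-C6 change together or one after the other? Along the path C2-C3 lags behind C8-C6. How far along the stretch does each bond get through its change? C8-C6 has made half of its change by 21% of the stretch of the path in which the bonds change, and C2-C3 has made half of its change by 62% of that stretch. The path runs in two stages through a single transition state, with no minimum between them.

Now I read C2-C3 and C8-C6 once more. 99% of the way along the stretch of the path in which the bonds change, the electronic energy at B3LYP-D3(BJ)/def2-SVP in the gas phase lies 40.4 kcal/mol below the complex of the two partners; C2-C3 measures 1.70 Å (bond order 0.87), C8-C6 measures 1.49 Å (1.01). From the point at 99% of that stretch the energy has 30.4 kcal/mol yet to fall to the minimum at the product end of the path. The step has a reaction energy of -70.8 kcal/mol in electronic energy between the minima at the two ends of the path at B3LYP-D3(BJ)/def2-SVP in the gas phase.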